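Groups on the reacting atoms, read off `[N-:1]=[N+:9]=[O:7].Fc1ccc([C:5]#[CH:6])cc1>>Fc1ccc(-[c:5]2[n:1][n:9][o:7][cH:6]2)cc1`: C5 carries a phenyl ring with fluorine opposite the point of attachment, and C6 carries one hydrogen. The step drawn here, read from left to right, is a 1,3-dipolar cycloaddition of nitrous oxide to an alkyne. On the left stand two molecules. Nitrous oxide is a chain of three atoms, with N9 in the middle, double bonds drawn for N9-N1 and O7-N9, a formal negative charge on N1 and a formal positive charge on N9. O7 is the other end of the chain and carries no formal charge. The second molecule is a terminal alkyne, with C5 and C6 joined by a triple bond. On the right stands one molecule, a five-membered ring of C5, N1, N9, O7 and C6, drawn with no formal charges. Two bonds are new: O7-C6 joins the oxygen end of the chain to the alkyne carbon with the hydrogen, and N1-C5 joins the nitrogen end to the alkyne carbon with the aryl group. No drawn bond is gone. In the ring, the aryl group on C5 has N1 and C6 as its neighbours, and the hydrogen on C6 has O7 and C5 as its neighbours. Reaction energies are differences between the separate, relaxed molecules of the two sides; the two levels differ in how the energy is computed, not in the structures: the geometries are those of B3LYP-D3(BJ)/def2-SVP; all energies are electronic energies in the gas phase. For this step the calculation gives a reaction energy of -44.3 kcal/mol at B3LYP-D3(BJ)/def2-SVP and of -38.5 kcal/mol at B3LYP-D3(BJ)/def2-TZVP; the shift is +5.8 kcal/mol. In this class, with 119 steps counted, the median shift is +5.8 kcal/mol, with eight of ten between +5.3 kcal/mol and +6.3 kcal/mol; among those counted, this step lies inside that span. On a further step of the class, its reaction energy at B3LYP-D3(BJ)/def2-SVP plus 5.8 kcal/mol stands for the one at B3LYP-D3(BJ)/def2-TZVP, allowing 0.5 kcal/mol, as far as that span reaches from the median; the margin is on the shift between the two levels alone, not on how accurate either level is. On this step -44.3 kcal/mol plus 5.8 kcal/mol gives -38.5 kcal/mol, which is the value computed at B3LYP-D3(BJ)/def2-TZVP to the tenth; the rule aside, 5.8 kcal/mol separates the value at B3LYP-D3(BJ)/def2-SVP from the value at B3LYP-D3(BJ)/def2-TZVP.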